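`[CH:5]#[N+:1][NH-:3].Fc1c(F)c(F)c([C:8]#[CH:6])c(F)c1F>>Fc1c(F)c(F)c(-[c:8]2[nH:3][n:1][cH:5][cH:6]2)c(F)c1F`

`[CH:5]#[N+:1][NH-:3].Fc1cc(F)cc([C:8]#[CH:6])c1>>Fc1cc(F)cc(-[c:8]2[nH:3][n:1][cH:5][cH:6]2)c1`

Read from left to right, both reactions drawn here are of one class: each is a 1,3-dipolar cycloaddition of a nitrile imine to an alkyne.

The single change between the two structures is the aryl group on the alkyne. The pentafluorophenyl member has fluorine on all five free ring carbons; the 3,5-difluorophenyl member has fluorine on two of them and hydrogen on the other three, including both ring carbons next to the alkyne. Everything else is shared. In each reaction the alkyne has two carbons joined by a triple bond: C8 carries the aryl group and C6 carries a hydrogen. The nitrile imine is identical in the pentafluorophenyl member and the 3,5-difluorophenyl member. It is a chain of three atoms: C5, with one hydrogen, is triple-bonded to N1, which bears a formal positive charge, and N1 is bonded to N3, which has one hydrogen and a formal negative charge. In both reactions two bonds form, C5-C6 and N3-C8, and the drawing marks no bond as breaking. C5-N1 and C6-C8 are triple bonds on the left and can be written as double bonds of the ring on the right. The aryl group that differs is bonded directly to C8, an atom that takes on a new bond. Each product is a neutral pyrazole, a ring of five atoms, C8, N3, N1, C5 and C6. N3 still bears its hydrogen, and the aryl group stands on C8, next to N3: pentafluorophenyl in one product, 3,5-difluorophenyl in the other.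

All barriers here are electronic energies from one level, B3LYP-D3(BJ)/def2-SVP; either member's barrier starts from the separated molecules; a gap is called only where it is larger than 1.0 kcal/mol; each structure is the one optimised in the gas phase, with the solvent model added by a single-point calculation.

In the gas phase the barrier is 3.7 kcal/mol for the pentafluorophenyl member and 4.8 kcal/mol for the 3,5-difluorophenyl member; the pentafluorophenyl member's is the lower by 1.1 kcal/mol.

In a conductor-like polarizable continuum model of acetonitrile one finds a barrier of 5.9 kcal/mol for the pentafluorophenyl member and of 7.1 kcal/mol for the 3,5-difluorophenyl member; the pentafluorophenyl member's is the lower by 1.2 kcal/mol.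

Set against the gas phase, the conductor-like model of acetonitrile moves the pentafluorophenyl member's barrier by +2.2 kcal/mol and the 3,5-difluorophenyl member's by +2.3 kcal/mol; taken as the 3,5-difluorophenyl member's barrier less the pentafluorophenyl member's, the gap is +1.1 kcal/mol in the gas phase and +1.2 kcal/mol in the conductor-like model of acetonitrile, a move of 0.1 kcal/mol.

Over 83 counted pairs, made of 97 reactions of this class, 2.0 kcal/mol is the median size of a barrier's move and 0.3 kcal/mol that of a gap's; eight of ten gaps move by 0.8 kcal/mol or less; the order that is called in the gas phase, in 36 pairs, stands in the conductor-like model of acetonitrile in 30, is turned round in none and is too close to call in 6; this pair is among those counted.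

Where a further pair of the class comes in, carry the gap over from the gas phase to the conductor-like model of acetonitrile unchanged and allow 0.8 kcal/mol, which covers eight cases of ten; against a gap's 0.3 kcal/mol, a barrier's own median move is 2.0 kcal/mol: twice as much or more; how true the continuum model is lies outside these numbers.

This pair's gap moves by 0.1 kcal/mol, within the allowance of 0.8 kcal/mol; the pair's order holds: the pentafluorophenyl member has the lower barrier in the gas phase and in the conductor-like model of acetonitrile.

How often such an estimate holds was counted on some computed cases of the class; for further cases it may hold less often.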